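`CC(=O)[C:4]#[N+:8][O-:3].C[C:5]#[C:7]C#N`

How high is the barrier when these two molecules close a ring, and what does the top of the path look like?

The forecaster's first thought on seeing the structures was that this should be a cycloaddition of a dipole onto an alkyne, with C4 and O3 closing onto C5 and C7 in one transition state. Partner A is `CC(=O)[C:4]#[N+:8][O-:3]`, which bears O3, C4 and N8, and partner B is `C[C:5]#[C:7]C#N`, which bears C5 and C7. Look at what is drawn. In partner A, C4 carries the acetyl group and is triple-bonded to N8, and N8 is joined to O3. In partner B, C5 carries the methyl group, C7 carries the cyano group, and a triple bond joins the two. The product is a five-membered ring of C4, N8, O3, C7 and C5, in which C4-C5 and O3-C7 are the two new bonds, while N8-O3, C4-N8 and C5-C7 stay in the ring.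

Now follow the reasoning from there. The forecaster reasoned that the substituents should decide how the two new bonds develop. It reasoned that the acetyl group should make C4 the electrophilic end of the dipole and that O3 should stay its electron-rich end. The forecaster thought that the cyano group on C7 should polarise the triple bond and make C5 the nucleophilic carbon, but it had the polarity backwards, since the cyano group makes C5 the electrophilic carbon. It expected the main orbital interaction to run through C4 and C5, and it expected the oxygen-carbon bond to be still long at the top. The forecaster guessed a length for each of those two bonds. Both molecules looked electron-poor to the forecaster, and it judged that this mismatch should push the barrier up. The forecaster judged that the good reactivity of the dipole and the linear shape of the alkyne should keep the barrier down. It weighed these two pulls and guessed a figure for the barrier. The forecaster reasoned that forming the ring should be strongly exothermic and that the transition state should therefore be early, with both new bonds still stretched.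

Now to the computed path. The calculation locates a saddle point with a single imaginary frequency of 406i cm-1, and the path has a single stage. The motion over that saddle is shared between the new bonds. C4-C5 makes up 73% of the stretching of the two forming bonds in the imaginary mode, and O3-C7 makes up 27% of the stretching of the two forming bonds in the imaginary mode.

Take the carbon-carbon contact next. The optimised structure has C4-C5 at 2.20 Å at the transition state. The forecast of 2.20 Å for C4-C5 is exactly the calculated value and counts as a hit. Turning to the oxygen end, the same structure has O3-C7 at 2.43 Å. The forecast of 2.60 Å for O3-C7 is 0.17 Å longer than the calculated value. The path ends with C4-C5 at 1.44 Å at the product end of the path and O3-C7 at 1.36 Å.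

Lengths are one measure; now for a second. Charges are IAO charges and bond orders are Wiberg bond orders in the IAO basis, at B3LYP-D3(BJ)/def2-SVP. The two new bonds stand at a C4-C5 bond order of 0.28 at the transition state and an O3-C7 bond order of 0.16. C4-C5 has covered 23% of the way to its product bond order, and O3-C7 has covered 14% of the way to its product bond order. The two forming bonds have made 19% of their change in bond order on average. The three bonds that stay in the ring show an N8-O3 bond order of 1.51, a C4-N8 bond order of 2.03 and a C5-C7 bond order of 2.40. As for the sequence, along the path C4-C5 changes before O3-C7. On where this saddle point sits along the path, the blind forecast that the transition state would be early holds: this is an early transition state.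

Now the energies: unless something else is named, an energy here is an electronic energy at ωB97M-V/def2-TZVP on geometries from B3LYP-D3(BJ)/def2-SVP in the gas phase, and a barrier is counted from the separated molecules. The step as a whole comes with a -81.6 kcal/mol reaction energy in electronic energy between the separate, relaxed molecules of the two sides at ωB97M-V/def2-TZVP//B3LYP-D3(BJ)/def2-SVP in the gas phase. The climb to the saddle has its own parts. Partner A costs an electronic distortion energy of partner A of 15.8 kcal/mol at B3LYP-D3(BJ)/def2-SVP in the gas phase. Partner B costs an electronic distortion energy of partner B of 8.9 kcal/mol at B3LYP-D3(BJ)/def2-SVP in the gas phase. Set against these stands an electronic interaction energy of -14.3 kcal/mol between the two distorted partners at the transition state at B3LYP-D3(BJ)/def2-SVP in the gas phase. The 15.8 kcal/mol of electronic energy to distort partner A, the 8.9 kcal/mol of electronic energy to distort partner B and the electronic interaction energy of -14.3 kcal/mol between them add up to the barrier of 10.4 kcal/mol in electronic energy above the separated molecules at B3LYP-D3(BJ)/def2-SVP in the gas phase. The height to quote for this step is a barrier of 15.3 kcal/mol in electronic energy above the separated molecules at ωB97M-V/def2-TZVP//B3LYP-D3(BJ)/def2-SVP in the gas phase. The blind forecast of 12.0 kcal/mol for the barrier in electronic energy above the separated molecules at ωB97M-V/def2-TZVP//B3LYP-D3(BJ)/def2-SVP in the gas phase lies 3.3 kcal/mol under the calculated value.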